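Which bonds change in `CO[C@@:11]12[CH:9]=[CH:6][C@@H:2]([CH2:1][CH2:4]1)[C:7](C)=[C:8]2C#N>>CO[c:11]1[cH:9][cH:6][cH:2][c:7](C)[c:8]1C#N.[CH2:1]=[CH2:4]`, and what does the calculation say of its barrier?

As drawn, from left to right, this step is a retro-Diels-Alder loss of an alkene from a bicyclooctadiene to an arene.

Start with what sits on the two carbons that lose a bond. C11 is a bridgehead: it carries the methoxy group and is bonded to C9, C8 and C4. C2, the other bridgehead, carries one hydrogen and is bonded to C6, C7 and C1. Next to C11 stands C8, which bears the cyano group; next to C2 stands C7, which bears a methyl group, and C7 and C8 share a double bond. C9 and C6, each with one hydrogen, share the other double bond of the reactant. The third bridge is made of the two methylene carbons C1 and C4.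

The bonds that break are C11-C4 and C2-C1. This frees that bridge as ethene, in which C1-C4 rises to a double bond. The carbons C11, C9, C6, C2, C7 and C8 form the six-membered ring of the arene. In that ring C11-C9, C11-C8, C6-C2 and C2-C7 gain double-bond character, and C9-C6 and C7-C8 are ring bonds of the arene.

Every structure stays as optimised in the gas phase; a solvent model changes the energy alone; the barriers told here are electronic energies, all at B3LYP-D3(BJ)/def2-SVP; every barrier is taken from the reactant at its lowest located minimum. The barrier of this step is 28.4 kcal/mol in the gas phase, 27.5 kcal/mol in a conductor-like polarizable continuum model of acetonitrile, and the shift is -0.9 kcal/mol. In the class as counted, 158 steps, the median shift of the barrier is -0.7 kcal/mol; eight of ten lie between -1.2 kcal/mol and -0.1 kcal/mol; this step, itself counted, lies within that span. For a further step that belongs to this class, take 0.7 kcal/mol off the value in the gas phase, and the result estimates that step's barrier in the conductor-like model of acetonitrile, plus or minus 0.6 kcal/mol, the farthest that the span runs from its median; no error of a continuum model is in that margin, only the spread of the shift; the margin of this class is larger than half of its median shift (0.6 kcal/mol against 0.7 kcal/mol): in eight of ten counted steps the barrier shifts the same way, by -1.2 kcal/mol at one end and -0.1 kcal/mol at the other. Worked through for this step, 28.4 kcal/mol less 0.7 kcal/mol equals 27.7 kcal/mol; the barrier computed in the conductor-like model of acetonitrile is 27.5 kcal/mol, a distance of 0.2 kcal/mol, inside the margin; the barrier in the gas phase, left as it is, lies 0.9 kcal/mol from the value computed in the conductor-like model of acetonitrile.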